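The reactant is an open chain in which a nitrogen bearing a methyl group carries, on one side, a diazene unit ending in an N-H bond and, on the other, an oxygen that holds a formimidoyl group, a carbon doubly bonded to an imine nitrogen. The labelled reaction is `[H]/N=[CH:3]/[O:9]N(C)/[N:8]=[N:1]\[H]>>[H]/N=[CH:3]/[N+:8](N(C)[O-:9])=[N:1]/[H]`. The formimidoyl carbon changes its partner: C3-N8 forms and C3-O9 breaks.

The Wiberg bond orders (IAO basis, at B3LYP-D3(BJ)/def2-SVP) of the bonds that change, each at the reactant end of the path, at the transition state and at the product end: C3-N8 0.01, 0.50, 0.95; C3-O9 1.01, 0.46, 0.02; N8-N1 1.87, 1.62, 1.34. Over the bonds that form or break (C3-N8 and C3-O9), and not over those that only change their order, the synchronicity at the transition state comes to 0.98; at 1 all of them would have gone through the same share of their change in bond order. The transition state has a single imaginary frequency of 529i cm-1; of the stretching of the two forming and breaking bonds in that mode C3-O9 makes up the largest share, 64%.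

Again reactant end, transition state, product end of the path: the labelled atoms' IAO charges, at B3LYP-D3(BJ)/def2-SVP, in e: N8 0.00, 0.15, 0.16; C3 0.22, 0.20, 0.12; O9 -0.24, -0.44, -0.50; N1 -0.29, -0.37, -0.47. O9 is the oxygen between the methyl-bearing nitrogen and the formimidoyl carbon, and the product is drawn with a formal negative charge on it; in the calculation, on the way to the transition state O9 has become more negative by 0.20 e: the largest such shift among the labelled atoms. N8 is the inner nitrogen of the diazene unit, bonded to the methyl-bearing nitrogen and doubly bonded to N1, and it is drawn with a formal positive charge in the product; among the labelled atoms N8 has become more positive by 0.15 e on the way to the transition state, more than any other. Two of the changing bonds end at this inner diazene nitrogen, the new bond to the formimidoyl carbon and the double bond to the terminal nitrogen. Added up over the changing bonds that end at one atom, the Wiberg orders at the reactant end of the path, at the transition state and at the product end come to: N8 (C3-N8 and N8-N1): 1.88, 2.12, 2.29, at the transition state neither lowest nor highest by as much as 0.10. For the passage of the formimidoyl group from O9 to N8 the calculation gives a barrier in electronic energy above the minimum at the reactant end of the path at ωB97M-V/def2-TZVP//B3LYP-D3(BJ)/def2-SVP in the gas phase that comes to 51.3 kcal/mol.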